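The question asks which bonds change in this step, and between which labelled atoms. In `CCC(=O)[N-:7][N+:8](C)=[CH2:3].Cl[C:5]#[CH:1]>>CCC(=O)[N:7]1[N:8](C)[CH2:3][CH:1]=[C:5]1Cl`, a propanoyl group sits on N7, which bears the formal negative charge, and a methyl group sits on N8, which bears the formal positive charge and is joined by a double bond to the methylene end C3. The triple bond of the partner runs between C5, which carries a chlorine atom, and C1, which carries a hydrogen atom. The step drawn here, read from left to right, is a 1,3-dipolar cycloaddition of an azomethine imine to an alkyne. The left side holds two separate molecules, `[CH2:3]=[N+:8](C)[N-:7]C(=O)CC` and chloroacetylene, `[CH:1]#[C:5]Cl`; the right side holds one, `CCC(=O)[N:7]1[C:5](Cl)=[CH:1][CH2:3][N:8]1C`. This product is a neutral molecule built on a five-membered ring of two nitrogen and three carbon atoms. Two bonds form and close that ring: the new bond C3-C1 joins the methylene end to the hydrogen-bearing alkyne carbon, and the new bond N7-C5 joins the acylated nitrogen to the chlorine-bearing carbon. No bond breaks outright. C3-N8 drops to a single bond, and C1-C5 drops to a double bond. N7 and N8 carry no formal charge on the product side. Reaction energies are differences between the separate, relaxed molecules of the two sides; all energies are electronic energies in the gas phase; the two levels differ in how the energy is computed, not in the structures: the geometries are those of B3LYP-D3(BJ)/def2-SVP. At B3LYP/def2-SVP this step's reaction energy is -58.5 kcal/mol; at B3LYP-D3(BJ)/def2-SVP it is -66.1 kcal/mol; the shift is -7.6 kcal/mol. Within the class, over 137 counted steps, the shift has a median of -7.9 kcal/mol, eight of ten from -9.4 kcal/mol to -6.8 kcal/mol; among those counted, this step lies inside that span. Given a further step of the class, take 7.9 kcal/mol off the value at B3LYP/def2-SVP, and the result estimates that step's reaction energy at B3LYP-D3(BJ)/def2-SVP; 1.5 kcal/mol is the margin, as far as that span reaches from the median; such a margin covers the move from one level to the other and says nothing of the error left at the second. Worked on this step, -58.5 kcal/mol less 7.9 kcal/mol makes -66.4 kcal/mol, where B3LYP-D3(BJ)/def2-SVP gives -66.1 kcal/mol, a gap of 0.3 kcal/mol, inside the margin.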